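A: Start with `C[C@@:6]1([CH:8]=O)[CH:7]=[CH:5][CH:1]=[C:4]1Cl`. The ring has five carbons. C6 is the one saturated ring carbon, and it bears a methyl group and the formyl group, whose carbon is C8.

B: And next to C6?

A: Two ring neighbours. C7 carries a hydrogen and C4 carries the chlorine. C7 is double-bonded to C5, and C4 is double-bonded to C1.

B: The formyl group then has two places to go?

A: Two, one on either side of C6, and in each C8-C6 breaks. The shift onto the substituted carbon is `C[C@@:6]1([CH:8]=O)[CH:7]=[CH:5][CH:1]=[C:4]1Cl>>C[C:6]1=[CH:7][CH:5]=[CH:1][C@:4]1(Cl)[CH:8]=O`. There C8-C4 forms, C6-C7 and C1-C5 rise to double bonds, and C4-C1 and C5-C7 drop to single bonds. Its product is `C[C:6]1=[CH:7][CH:5]=[CH:1][C@:4]1(Cl)[CH:8]=O`, with chlorine and the formyl group on C4. The shift away from the group is `C[C@@:6]1([CH:8]=O)[CH:7]=[CH:5][CH:1]=[C:4]1Cl>>C[C:6]1=[C:4](Cl)[CH:1]=[CH:5][C@H:7]1[CH:8]=O`. There C8-C7 forms, C6-C4 and C5-C1 rise to double bonds, and C7-C5 and C1-C4 drop to single bonds. Its product is `C[C:6]1=[C:4](Cl)[CH:1]=[CH:5][C@H:7]1[CH:8]=O`, with the formyl group and a hydrogen on C7 and the chlorine on C4.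

B: What would one expect from the structures alone?

A: The forecaster expected that the shift onto C7 would have the lower barrier. It reasoned that the formyl carbon would arrive there over a carbon bearing only hydrogen. The forecaster thought that the shift onto C4 would force that carbon toward a carbon already bearing chlorine. It reasoned that the chlorine would have to bend out of plane and sit close to the incoming group. The forecaster argued that the new carbon would be quaternary and that the chlorine would be pulled out of conjugation with the diene. It reasoned that the transition state would inherit a good part of that penalty. The forecaster guessed how wide the gap between the two barriers would be. Unless something else is named, an energy here is an electronic energy at ωB97M-V/def2-TZVP on geometries from B3LYP-D3(BJ)/def2-SVP in the gas phase, and a barrier is counted from the reactant at its lowest located minimum. On the ranking, the blind forecast that the shift away from the group path would have the lower barrier holds: the barrier in electronic energy above the reactant at its lowest located minimum at ωB97M-V/def2-TZVP//B3LYP-D3(BJ)/def2-SVP in the gas phase on the shift onto the substituted carbon path, 17.0 kcal/mol, is higher than that on the shift away from the group path, 14.9 kcal/mol. The blind forecast of 3.0 kcal/mol for the gap by which the shift away from the group path would lie below the other, both barriers taken in electronic energy above the reactant at its lowest located minimum at ωB97M-V/def2-TZVP//B3LYP-D3(BJ)/def2-SVP in the gas phase, came out 0.9 kcal/mol too large, which counts as a hit.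

B: What does the migrating carbon look like at each saddle point?

A: One convention for the bonds: the bond orders are of Wiberg's kind, in the IAO basis, at B3LYP-D3(BJ)/def2-SVP. Taking C4 as the terminus, the optimised structure has C8-C4 at 1.91 Å and C8-C6 at 1.93 Å at the transition state of the shift onto the substituted carbon path. C8-C4 has covered 44% of the way to its product bond order, and C8-C6 has covered 58% of the way to its product bond order.

B: And with C7 as the terminus?

A: That saddle point has C8-C7 at 1.86 Å and C8-C6 at 1.85 Å at the transition state of the shift away from the group path. C8-C7 has covered 47% of the way to its product bond order, and C8-C6 has covered 51% of the way to its product bond order. Read by bond order, at the transition state of the shift away from the group path, C8-C6 and C8-C7 are about equally far along.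

B: Where does each saddle point stand on its path?

A: The transition state is central in both paths.

B: How do the two paths stand side by side?

A: The shift away from the group path is favoured over the shift onto the substituted carbon path, of the paths computed. Counted as a gap, the barrier in electronic energy above the reactant at its lowest located minimum at ωB97M-V/def2-TZVP//B3LYP-D3(BJ)/def2-SVP in the gas phase of the shift away from the group path lies 2.1 kcal/mol below that of the shift onto the substituted carbon path.

B: And at the level used for the geometries?

A: The barrier in electronic energy above the reactant at its lowest located minimum at B3LYP-D3(BJ)/def2-SVP in the gas phase on the shift away from the group path, 14.0 kcal/mol, is lower than that on the shift onto the substituted carbon path, 16.7 kcal/mol.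

B: What of the two products against the reactant?

A: The reaction energy in electronic energy between the separate, relaxed molecules of the two sides at ωB97M-V/def2-TZVP//B3LYP-D3(BJ)/def2-SVP in the gas phase on the shift onto the substituted carbon path, 2.6 kcal/mol, is higher than that on the shift away from the group path, -1.6 kcal/mol.

B: Which bond can be compared directly across the two saddle points?

A: The one they share, C8-C6. C8-C6 at the transition state of the shift onto the substituted carbon path, 1.93 Å, is longer than that bond at the transition state of the shift away from the group path, 1.85 Å. By bond order, the share of its change in bond order that C8-C6 has made at the transition state of the shift onto the substituted carbon path, 58%, is larger than that at the transition state of the shift away from the group path, 51%.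

B: Does the C8-C6 distance at the transition state go along with the barrier in this pair?

A: In this pair the lower barrier in electronic energy above the reactant at its lowest located minimum at ωB97M-V/def2-TZVP//B3LYP-D3(BJ)/def2-SVP in the gas phase goes with the shorter C8-C6 distance at the transition state.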